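What did the forecaster have? It had the drawn structures, the bonds that change, the level and the medium. It had no number from any calculation. I start from the same drawing: `C[Si](C)(C)O[C@@H]1C[C@H:5]2[CH:7]=[CH:4][C@@H:1]1[C:9](=O)[O:6]2>>O=[C:9]=[O:6].C[Si](C)(C)O[C@@H]1C[CH:5]=[CH:7][CH:4]=[CH:1]1`. As drawn, from left to right, this step is a retro-Diels-Alder loss of carbon dioxide from the bicyclic adduct of a 2-pyrone and an alkene.

I read the left side atom by atom. C1 and C5 are the two bridgeheads. C1 carries C9, the carbonyl carbon. C9 is joined to O6, and O6 is joined to C5. That makes an ester bridge. C4 and C7 are the two carbons of the ring double bond, with C4 on C1 and C7 on C5. So one six-membered ring runs C1, C4, C7, C5, O6, C9. A second six-membered ring runs C1, C4, C7, C5, a methylene carbon, and the carbon that bears the trimethylsiloxy group. That last carbon stands next to C1. Nothing in the drawing changes there.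

Now the right side. I find carbon dioxide and a cyclohexadiene ring. Two bonds break: C1-C9 and C5-O6. C1-C4 rises to a double bond. C7-C5 rises to a double bond. C4-C7 drops to a single bond. O6-C9 rises to a double bond.

Next comes what the forecaster reasoned from this. The forecaster reasoned that the barrier would come from the bond lengthening that the transition state would still require. It expected both breaking bonds to be clearly stretched there. The forecaster thought that oxygen would keep some bonding interaction for longer. It expected C1-C9 to stretch further than C5-O6. The forecaster concluded that this stretching would place the transition state near the middle of the path.

Now the calculation. I go straight to the transition state. The optimised structure has a single imaginary frequency of 503i cm-1.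

I take the carbon-carbon bond next. It starts from a C1-C9 distance of 1.53 Å at the reactant end of the path. Then comes a C1-C9 distance of 1.78 Å at the transition state, and the forecast of 2.20 Å for C1-C9 was 0.42 Å too long.

The carbon-oxygen bond is my next stop. It starts from a C5-O6 distance of 1.45 Å at the reactant end of the path. Then comes a C5-O6 distance of 2.20 Å at the transition state. The forecast of 2.05 Å for C5-O6 was 0.15 Å too short, which counts as a hit. But the guess that C1-C9 would stretch further than C5-O6, with oxygen staying bonded for longer, does not hold.

How far has each bond come by this point? For that I turn to bond orders. The bond orders are of Wiberg's kind, in the IAO basis and the charges are IAO charges, at B3LYP-D3(BJ)/def2-SVP. The two breaking bonds stand with C1-C9 with a bond order of 0.60 at the transition state and C5-O6 with a bond order of 0.27. I convert those into progress along each bond. C1-C9 has made 36% of its change in bond order, and C5-O6 has made 70% of its change in bond order. On average the two breaking bonds stand at 53% of their change in bond order. The blind forecast that the transition state would be central holds: this is a central transition state.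

I push on to the shape of the step. Along the path C1-C9 lags behind C5-O6. The step carries a synchronicity of 0.68 at the transition state. The path runs in one stage. And the motion across the top of the path? Of the stretching of the two breaking bonds in the imaginary mode, C1-C9 makes up 60%.

What do the ring bonds look like meanwhile? The ring carbons give C1-C4 with a bond order of 1.26 at the transition state, C7-C5 with a bond order of 1.43 and C4-C7 with a bond order of 1.45. In the bridge I find O6-C9 with a bond order of 1.52.

I check the charge on the bridge oxygen as well. It starts with -0.34 e on O6 at the reactant end of the path. Then comes -0.44 e on O6 at the transition state. The bridge carbon starts with 0.52 e on C9 at the reactant end of the path. Then comes 0.54 e on C9 at the transition state.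

That leaves the energy. What follows is electronic energy at ωB97M-V/def2-TZVP on geometries from B3LYP-D3(BJ)/def2-SVP in the gas phase wherever nothing else is named, with each barrier counted from the reactant at its lowest located minimum. The step as a whole comes with a -0.7 kcal/mol reaction energy in electronic energy between the separate, relaxed molecules of the two sides at ωB97M-V/def2-TZVP//B3LYP-D3(BJ)/def2-SVP in the gas phase. The climb to the transition state is the last thing I need. The calculation gives a barrier in electronic energy above the reactant at its lowest located minimum at ωB97M-V/def2-TZVP//B3LYP-D3(BJ)/def2-SVP in the gas phase that comes to 38.3 kcal/mol. The blind forecast of 33.0 kcal/mol for the barrier in electronic energy above the reactant at its lowest located minimum at ωB97M-V/def2-TZVP//B3LYP-D3(BJ)/def2-SVP in the gas phase was 5.3 kcal/mol too low.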